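`CO[C@@H:7]1[C:5](=O)[CH:2]=[C:3]1O[Si](C)(C)C`

What does replacing the trimethylsiloxy group on C3 by a 4-chlorophenyl group do to the barrier of the ring opening `CO[C@@H:7]1[C:5](=O)[CH:2]=[C:3]1O[Si](C)(C)C>>CO/[CH:7]=[C:3](/O[Si](C)(C)C)[CH:2]=[C:5]=O`, and what do the transition states of the two members show?

Both reactants, `CO[C@@H:7]1[C:5](=O)[CH:2]=[C:3]1O[Si](C)(C)C` and `CO[C@@H:7]1[C:5](=O)[CH:2]=[C:3]1c1ccc(Cl)cc1`, are four-membered rings made up of C2, C3, C5 and C7. C5 is the carbonyl carbon, C7 carries the methoxy group and one hydrogen, C2 carries one hydrogen, and C3 carries the group that varies. The one bond that breaks is C5-C7, and this opens the ring. C5-C2 rises to a double bond, giving the ketene end of the product. C2-C3 drops to a single bond, and C3-C7 rises to a double bond. The varied group stands on neither end of the breaking bond. It sits on C3, next to C7, and C3 is an atom of the two bonds C2-C3 and C3-C7. Apart from that group the two molecules are the same.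

The forecaster reasoned that an oxygen on C3 would push electron density through C2 into the carbonyl at C5. It expected this push-pull conjugation to stabilize the trimethylsiloxy reactant and expected it to be lost once the ring had opened to the ketene. The forecaster judged that the 4-chlorophenyl group would conjugate only weakly with C2-C3 in the reactant, and that it would delocalize the developing diene at the transition state and in the product. The forecaster concluded that the 4-chlorophenyl member would have the lower barrier, and that the gap would arise mainly from the ground-state stabilization in the trimethylsiloxy member.

Energies are given in electronic energy at ωB97M-V/def2-TZVP//B3LYP-D3(BJ)/def2-SVP in the gas phase, unless something else is named, and a barrier is counted from the reactant at its lowest located minimum. Taking the order of the two members, the blind forecast that the 4-chlorophenyl member would have the lower barrier holds: the barrier in electronic energy above the reactant at its lowest located minimum at ωB97M-V/def2-TZVP//B3LYP-D3(BJ)/def2-SVP in the gas phase for the trimethylsiloxy member, 38.7 kcal/mol, is higher than that for the 4-chlorophenyl member, 37.3 kcal/mol. For the size of the gap, the blind forecast of 3.0 kcal/mol for the gap by which the 4-chlorophenyl member would lie below the other, both barriers taken in electronic energy above the reactant at its lowest located minimum at ωB97M-V/def2-TZVP//B3LYP-D3(BJ)/def2-SVP in the gas phase, came out 1.6 kcal/mol too large, which counts as a hit. From one member to the other, the barrier in electronic energy above the reactant at its lowest located minimum at ωB97M-V/def2-TZVP//B3LYP-D3(BJ)/def2-SVP in the gas phase of the 4-chlorophenyl member lies 1.4 kcal/mol below that of the trimethylsiloxy member.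

Now the transition state of each member, taken at the two ends of the breaking bond C5-C7. Bond orders are Wiberg bond orders in the IAO basis and charges are IAO charges, at B3LYP-D3(BJ)/def2-SVP. C5 is the carbonyl end of that bond, and in the calculation the charge on C5 at the transition state of the trimethylsiloxy member, 0.36 e, and that at the transition state of the 4-chlorophenyl member, 0.37 e, are about the same. C7 is the end next to the varied group, where the charge on C7 at the transition state of the trimethylsiloxy member, -0.04 e, is more negative than that at the transition state of the 4-chlorophenyl member, -0.01 e. Along the reaction path, the transition state is central in both members.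

For the level of the geometries alone, the barrier in electronic energy above the reactant at its lowest located minimum at B3LYP-D3(BJ)/def2-SVP in the gas phase for the trimethylsiloxy member, 35.2 kcal/mol, is higher than that for the 4-chlorophenyl member, 33.2 kcal/mol. The step ends at the ketenes `CO/C=C(\C=C=O)O[Si](C)(C)C` and `CO/C=C(\C=C=O)c1ccc(Cl)cc1`, and the reaction energy in electronic energy between the separate, relaxed molecules of the two sides at ωB97M-V/def2-TZVP//B3LYP-D3(BJ)/def2-SVP in the gas phase for the 4-chlorophenyl member, -1.1 kcal/mol, is lower than that for the trimethylsiloxy member, 5.5 kcal/mol.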